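`C1[C@]2(C3CC[N:1](CC3)C2)NC(=O)CC(c2ccc(Br)s2)=N1.[CH2:9]([Br:4])C=C`

We have two bonds to talk about on this board, N1-C9 and C9-Br4, and this is the step that holds them: `C1[C@]2(C3CC[N:1](CC3)C2)NC(=O)CC(c2ccc(Br)s2)=N1.[CH2:9]([Br:4])C=C>>C=C[CH2:9][N@+:1]12CC[C@H](CC1)[C@]1(CN=C(c3ccc(Br)s3)CC(=O)N1)C2.[Br-:4]`. N1-C9 forms and C9-Br4 breaks. N1 is the bridgehead nitrogen of the bicyclic amine in the substrate, and C9 is the methylene carbon of the allyl bromide that bears Br4. In the product N1 is bonded to four carbon atoms and carries a formal positive charge, and Br4 stands alone as bromide. The step is a displacement of halide from an alkyl halide by a tertiary amine.

So we have one saddle point to look at. How high is it, and which number do we write on the board when we call it the barrier? In which kind of energy do we quote it, and do we count from the separate molecules or from the pair they form?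

We begin by fixing our convention: the measure is gas-phase electronic energy, from the separated molecules, unless noted. Both energies and geometries stem from OrbMol v2 (a neural network potential). For this step the computation returns a 21.4 kcal/mol barrier, in electronic energy, above the isolated molecules. The barrier is that of a single initial conformer.

Now let us leave the bare electronic energy behind and turn to free energy. In the treatment of low modes after Grimme, the entropy of each vibration lies between that of a harmonic oscillator and that of a free rotor, the softer the vibration the closer to the rotor, and zero-point energy and enthalpy stay harmonic. With that treatment we write a 35.5 kcal/mol barrier, in free energy (low modes after Grimme, 1 atm and 298 K), above the separated molecules. Put as a shift, in free energy, the barrier from the separate molecules stands 14.1 kcal/mol higher than in electronic energy.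

Next we go back to electronic energy and ask about the zero. What happens to the number when we count from the pair? Here we find a 25.2 kcal/mol barrier, in electronic energy, above the partners' complex. From the partners' complex the electronic barrier is 3.8 kcal/mol higher than from the separated molecules.

One entry remains for the board, free energy with that second zero. There we write a 27.1 kcal/mol barrier, in free energy, above the partners' complex. The potential approximates ωB97M-V with def2-TZVPD.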